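Which bonds have to be made and broken in `COC(=O)CC[C:1](C)=[O+:2][BH-:9](C)C>>COC(=O)CC[C@@H:1](C)[O:2][B:9](C)C`, read from left to right, and what does each side of the arrow hold?

Let us take it atom by atom. H9-C1 is the bond to make, and B9-H9 is the bond to break. The step drawn here, read from left to right, is a hydride shift from boron to carbon in the Lewis adduct of a borane and a carbonyl compound.

Start on the left. One molecule stands there, the adduct of dimethylborane and methyl levulinate, and it holds two formal charges: plus on O2 and minus on B9. C1 is the carbonyl carbon of the ketone, joined to O2 by a double bond. It bears a methyl group and a chain of two methylene groups that ends in the methyl ester group. B9 bears H9 and two methyl groups, which makes four bonds at boron as drawn.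

Now look to the right, where one molecule stands as well, with no formal charge on any atom. C1-O2 drops to a single bond. C1 has the former H9 as its new substituent and is a stereocentre, drawn with a defined configuration. O2 is now the oxygen of a secondary alkoxy group on boron. B9 has lost H9 and has three bonds as drawn.

A reaction energy here is the product side's energy less the reactant side's, taken between the reactant and the product, each at its lowest located minimum; everything here is at B3LYP-D3(BJ)/def2-SVP in the gas phase, the geometries and harmonic frequencies too; throughout this class one molecule becomes another. This step's reaction energy: -39.2 kcal/mol in electronic energy, -36.6 kcal/mol with zero-point energy; the correction is +2.6 kcal/mol. The correction is a change in zero-point energy, the energy that every vibration keeps even at absolute zero: as many molecules leave as entered, and what changes is how stiff the vibrations are. Across all classes, over 14,077 computed steps in which one molecule becomes another (none larger than 26 non-hydrogen atoms), the correction has a median of 0.0 kcal/mol, and four in five lie between -0.9 kcal/mol and +1.8 kcal/mol; so a step of no known class is estimated by its electronic reaction energy unchanged, with 1.8 kcal/mol as the margin. Counting this class alone, 253 steps give a median correction of +2.6 kcal/mol, four in five between +2.1 kcal/mol and +2.8 kcal/mol; this step lies inside that range. The reaction energy with zero-point energy of a further step of this class is estimated by its electronic reaction energy plus 2.6 kcal/mol, the margin being 0.5 kcal/mol (how far that range reaches from its median); such a margin covers the correction alone and says nothing of how accurate either reaction energy is. On this step the coarser rule adds nothing: -39.2 kcal/mol against -36.6 kcal/mol computed, 2.6 kcal/mol apart, outside the coarser rule's margin of 1.8 kcal/mol. The class's rule on this step: -39.2 kcal/mol plus 2.6 kcal/mol gives -36.6 kcal/mol, which is the computed value to the tenth; here the class's rule comes nearer.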